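`CC(=O)[N-:4][N+:3](C)=[CH2:8].CCO[C:7]#[CH:9]`

Which bonds have to be made, and which are reduced in order, among the labelled atoms N3, N4, C7, C8 and C9 in `CC(=O)[N-:4][N+:3](C)=[CH2:8].CCO[C:7]#[CH:9]>>CCO[C:7]1=[CH:9][CH2:8][N:3](C)[N:4]1C(C)=O`?

As drawn, from left to right, this step is a 1,3-dipolar cycloaddition of an azomethine imine to an alkyne.

Two bonds have to be made, C8-C9 and N4-C7, and two existing bonds are reduced in order, C8-N3 and C9-C7. As drawn, no bond is broken outright, and the two nitrogens stay bonded to each other.

One reactant is `[CH2:8]=[N+:3](C)[N-:4]C(C)=O`, which holds a chain of three atoms: C8, N3 and N4. C8 is a methylene end, carrying two hydrogens and joined to N3 by a double bond. N3 carries a methyl group and a formal positive charge. N4 is singly bonded to N3 and carries a formal negative charge and an acetyl group, attached through its carbonyl carbon.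

The other reactant is `[CH:9]#[C:7]OCC`, ethoxyacetylene. Its C7 and C9 are joined by a triple bond; C7 carries the ethoxy group through its oxygen, and C9 carries one hydrogen.

The ends of the chain, C8 and N4, pair with the two alkyne carbons: the methylene end C8 bonds to the hydrogen-bearing C9, and N4 bonds to the ethoxy-bearing C7. C8-N3 drops to a single bond, and C9-C7, triple as drawn in the reactant, is double as drawn in the product.

The product `CCO[C:7]1=[CH:9][CH2:8][N:3](C)[N:4]1C(C)=O` has a new ring of five atoms, closed by the two new bonds, and the formal charges on N3 and N4 are gone. Within this ring, C7 keeps its ethoxy group, C9 its hydrogen, C8 its two hydrogens, N3 its methyl group and N4 its acetyl group.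

B3LYP-D3(BJ)/def2-SVP, gas phase, for energies, geometries and harmonic frequencies alike; in this class two molecules meet at the saddle point, and both barriers count from the separated molecules. Added here is the change in zero-point energy, the energy that a molecule's vibrations keep even at absolute zero. A correction of +0.8 kcal/mol leads from 5.0 kcal/mol in electronic energy to 5.8 kcal/mol with zero-point energy. In the 54 reactions counted for this class the median correction is +1.0 kcal/mol, four in five from +0.7 kcal/mol to +1.2 kcal/mol. What to try on a further reaction of the class: add 1.0 kcal/mol, allow a margin of 0.3 kcal/mol; at least four cases in five stayed inside that. 5.0 kcal/mol plus 1.0 kcal/mol makes 6.0 kcal/mol; computed: 5.8 kcal/mol; the gap, 0.2 kcal/mol, lies inside the margin.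

How often such an estimate holds was counted on some computed cases of the class; for further cases it may hold less often.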